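The forecaster saw the structures and the bonds that change. It saw the level, the medium and what was asked, and it saw no number of the calculation. I start from the same place and write the step out: `O=[C:9]=[CH:5]Cl.CC(C)[C:3](C)=[C:1]=O>>CC(C)[C@@:3]1(C)[C:9](=O)[C@H:5](Cl)[C:1]1=O`.

As drawn, from left to right, this step is a [2+2] cycloaddition of two ketenes to a cyclobutane-1,3-dione.

Partner A is `O=[C:9]=[CH:5]Cl`, which bears C5 and C9, and partner B is `C[C:3](=[C:1]=O)C(C)C`, which bears C1 and C3.

I read the drawing atom by atom. C1 and C9 are the two carbonyl carbons. C5 carries the chlorine and one hydrogen. C3 carries a methyl group and an isopropyl group. Two bonds form: C5-C1 and C9-C3. C5-C9 drops to a single bond. C3-C1 drops to a single bond. The drawn product has one four-membered ring, and its two carbonyl groups sit across from each other. I commit to those labels and move on.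

Now I follow the forecaster's reasoning step by step. The forecaster pictured the electron-rich terminal carbon of one ketene attacking the electrophilic central carbon of the other. The forecaster reasoned that the methyl and isopropyl groups would push electron density toward C3 and make it the better nucleophile. It argued that the chlorine on C5 would withdraw density and make C9 the better electrophile. The forecaster concluded that C9-C3 should be the advanced bond at the transition state, and it expected C5-C1 to stay well behind. The forecaster reasoned that a rich ketene paired with a poor one should lower the barrier. It guessed a length for each forming bond and a height for the barrier. The forecaster reasoned that C9-C3 would be substantially formed at that point. It reasoned that C5-C1 would stay long and that the ketene shapes would be only partly bent. It concluded that the transition state would be central.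

I take the geometry now, then how far the bonds have come, then the energies. The calculation locates a saddle point with a single imaginary frequency of 385i cm-1. The path runs in one stage.

The optimised structure has C5-C1 at 1.82 Å at the transition state. The forecast of 2.65 Å for C5-C1 came out 0.83 Å too long.

On to the other forming bond, where the same structure has C9-C3 at 2.91 Å. The forecast of 1.98 Å for C9-C3 came out 0.93 Å too short.

I check the product end as well, which has C5-C1 at 1.55 Å at the product end of the path and C9-C3 at 1.55 Å.

How far has each bond come? The bond orders are of Wiberg's kind, in the IAO basis and the charges are IAO charges, at B3LYP-D3(BJ)/def2-SVP. At the saddle point I read C5-C1 with a bond order of 0.55 at the transition state and C9-C3 with a bond order of 0.08. The two drawn double bonds stand with C5-C9 with a bond order of 1.30 and C3-C1 with a bond order of 1.51. C5-C1 has made 59% of its change in bond order, and C9-C3 has made 9% of its change in bond order. On average the two forming bonds stand at 34% of their change in bond order. The blind forecast that the transition state would be central does not hold: the saddle point is early.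

I turn to the sequence. Along the path C9-C3 lags behind C5-C1. The blind forecast that C9-C3 would be the advanced bond, with C5-C1 well behind, does not hold. Now the motion across the saddle point. Of the stretching of the two forming bonds in the imaginary mode, C5-C1 makes up 91%.

That settles the geometry, and I can ask what the step costs. Barriers are counted from the separated molecules; unless something else is named they are given in electronic energy, in the gas phase, at ωB97M-V/def2-TZVP//B3LYP-D3(BJ)/def2-SVP.

The orbitals of the two partners come next, and the gap from the HOMO of partner A to the LUMO of partner B at B3LYP-D3(BJ)/def2-SVP, 5.8 eV, is larger than the gap from the HOMO of partner B to the LUMO of partner A at B3LYP-D3(BJ)/def2-SVP, 3.7 eV.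

For the two ends of the step, I note a -34.7 kcal/mol reaction energy in electronic energy between the separate, relaxed molecules of the two sides at ωB97M-V/def2-TZVP//B3LYP-D3(BJ)/def2-SVP in the gas phase.

Next I take the partners apart at the saddle point. The 8.1 kcal/mol of electronic energy to distort partner A, the 25.3 kcal/mol of electronic energy to distort partner B and the electronic interaction energy of -15.1 kcal/mol between them add up to the barrier of 18.3 kcal/mol in electronic energy above the separated molecules at B3LYP-D3(BJ)/def2-SVP in the gas phase.

One figure remains. For the height I keep, the calculation gives a barrier in electronic energy above the separated molecules at ωB97M-V/def2-TZVP//B3LYP-D3(BJ)/def2-SVP in the gas phase that comes to 24.6 kcal/mol. The blind forecast of 22.0 kcal/mol for the barrier in electronic energy above the separated molecules at ωB97M-V/def2-TZVP//B3LYP-D3(BJ)/def2-SVP in the gas phase came out 2.6 kcal/mol too low.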